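I start with the drawing: `O=C(C[N+:6]([B-:9](F)(F)[CH2:4][CH:7]=[CH2:5])=[CH2:8])C(F)(F)F>>O=C(C[N:6]([B:9](F)F)[CH2:8][CH2:5][CH:7]=[CH2:4])C(F)(F)F`. N6 carries three groups. It holds B9, it is double-bonded to the methylene C8, and it bears a methylene attached to a ketone carbonyl with a trifluoromethyl group. B9 carries two fluorines and C4. C4 is the end of an allyl chain, with C5-C7 as its double bond. The formal charges are plus on N6 and minus on B9.

On the right side both charges are gone. C5 is bonded to C8, and C4 has left B9. So C5-C8 forms and C4-B9 breaks. C5-C7 drops to a single bond. C7-C4 rises to a double bond. N6-C8 drops to a single bond.

The step drawn here, read from left to right, is a transfer of the allyl group from boron to the imine carbon within the adduct of an allylborane with an imine, over a ring of six, giving an aminoborane.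

At the saddle point the reacting atoms C5, C7, C4, B9, N6 and C8 form a ring of six, in a boat. The saddle point and the minima on both sides were optimised at B3LYP-D3(BJ)/def2-SVP. Each further level is a single point on those geometries.

How high is this saddle point? Where does the product lie? How far do those numbers differ from level to level?

Unless the sentence names something else, read every energy as electronic energy at B3LYP-D3(BJ)/def2-SVP in the gas phase and every barrier as measured from the reactant at its lowest located minimum.

I take the geometry's own level first. The calculation gives a 9.6 kcal/mol barrier at B3LYP-D3(BJ)/def2-SVP in the gas phase, in electronic energy, above the reactant at its lowest located minimum. For the product I write down a reaction energy of -29.6 kcal/mol at B3LYP-D3(BJ)/def2-SVP in the gas phase, in electronic energy, between the reactant and the product, each at its lowest located minimum.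

Now I keep the basis set and change the functional. That single point comes to an 8.1 kcal/mol barrier at PBE0-D3(BJ)/def2-SVP//B3LYP-D3(BJ)/def2-SVP in the gas phase, in electronic energy, above the reactant at its lowest located minimum. Beside it stands a reaction energy of -30.8 kcal/mol at PBE0-D3(BJ)/def2-SVP//B3LYP-D3(BJ)/def2-SVP in the gas phase, in electronic energy, between the reactant and the product, each at its lowest located minimum. From B3LYP-D3(BJ)/def2-SVP to PBE0-D3(BJ)/def2-SVP//B3LYP-D3(BJ)/def2-SVP the barrier, counted from the reactant at its lowest located minimum, falls by 1.5 kcal/mol; both barriers are in electronic energy in the gas phase.

Next comes another functional, taken with two basis sets, one after the other. With the first I get a 10.1 kcal/mol barrier at M06-2X/6-31G(d)//B3LYP-D3(BJ)/def2-SVP in the gas phase, in electronic energy, above the reactant at its lowest located minimum. The product comes with a reaction energy of -32.9 kcal/mol at M06-2X/6-31G(d)//B3LYP-D3(BJ)/def2-SVP in the gas phase, in electronic energy, between the reactant and the product, each at its lowest located minimum. From B3LYP-D3(BJ)/def2-SVP to M06-2X/6-31G(d)//B3LYP-D3(BJ)/def2-SVP the barrier, counted from the reactant at its lowest located minimum, moves by 0.5 kcal/mol: the two values count as about the same; both barriers are in electronic energy in the gas phase.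

The second basis set gives a 10.6 kcal/mol barrier at M06-2X/6-311+G(d,p)//B3LYP-D3(BJ)/def2-SVP in the gas phase, in electronic energy, above the reactant at its lowest located minimum. I pair that with a reaction energy of -31.5 kcal/mol at M06-2X/6-311+G(d,p)//B3LYP-D3(BJ)/def2-SVP in the gas phase, in electronic energy, between the reactant and the product, each at its lowest located minimum.

One further functional remains, with its own basis set. I note an 11.9 kcal/mol barrier at ωB97X-D/def2-TZVP//B3LYP-D3(BJ)/def2-SVP in the gas phase, in electronic energy, above the reactant at its lowest located minimum. For the product I note a reaction energy of -31.8 kcal/mol at ωB97X-D/def2-TZVP//B3LYP-D3(BJ)/def2-SVP in the gas phase, in electronic energy, between the reactant and the product, each at its lowest located minimum. From B3LYP-D3(BJ)/def2-SVP to ωB97X-D/def2-TZVP//B3LYP-D3(BJ)/def2-SVP the barrier, counted from the reactant at its lowest located minimum, rises by 2.3 kcal/mol; both barriers are in electronic energy in the gas phase.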